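`C[C:7](=[O:3])[N:5](C1CC1)[SiH3:8]`

Si8-O3 forms and Si8-N5 breaks in `C[C:7](=[O:3])[N:5](C1CC1)[SiH3:8]>>C/[C:7]([O:3][SiH3:8])=[N:5]\C1CC1`. As drawn, from left to right, this step is a 1,3-shift of a silyl group from nitrogen to oxygen. The reactant is an amide: C7 carries a methyl group, a double bond to O3 and a single bond to N5, and N5 carries a cyclopropyl group, a three-membered carbon ring, besides the silyl group. Si8 bears three hydrogens, and N5 is its one link to the rest of the molecule. N5-C7 rises to a double bond and C7-O3 drops to a single bond. New in the product, a silyl imidate, are the bond from O3 to silicon and the double bond at N5, whose remaining substituent is the cyclopropyl group. Electronic energies in the gas phase, barriers from the reactant at its lowest located minimum; both levels on geometries from B3LYP-D3(BJ)/def2-SVP. This step's barrier is 14.2 kcal/mol at B3LYP-D3(BJ)/def2-SVP and 13.3 kcal/mol at B3LYP-D3(BJ)/def2-TZVP: it moves by -0.9 kcal/mol. That move has a median of -0.5 kcal/mol in its class (185 steps computed alike) and runs from -0.9 kcal/mol to -0.2 kcal/mol in eight of ten: this step lies at the lower edge of that span. What carries over to a next step computed alike is the barrier at B3LYP-D3(BJ)/def2-SVP plus the class's median, with an allowance of 0.4 kcal/mol, as an estimate of the barrier at B3LYP-D3(BJ)/def2-TZVP: it held in eight of ten or more of these steps. With nothing added this step's barriers at B3LYP-D3(BJ)/def2-SVP and at B3LYP-D3(BJ)/def2-TZVP lie 0.9 kcal/mol apart; the sum with the median, 13.7 kcal/mol, is 0.4 kcal/mol off, within the allowance. This step is one of the 185 steps counted.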